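What did the forecaster have in hand, and what was kept from it? It had the drawn structures, the list of bonds that change, the method and the medium. It had no energy, no length and no bond order from the calculation. The reactant is `CC(N)(C#N)CCO`, written with labels as `CC(N)(C#N)[CH2:1][CH2:2][OH:6]`. C1 is a methylene group attached to the quaternary carbon that carries the methyl, amino and cyano groups. C2 is the neighbouring carbon, and it bears H2 and the hydroxyl oxygen O6. On the product side stand two molecules, `CC([CH3:1])(N)C#N` and `[H]/[C-:2]=[O+:6]\[H]`. To get there, C2-C1 breaks, C2-H2 breaks, and C1-H2 forms. C1 thereby ends as a methyl group, and C2 is left with one hydrogen and O6 as its only partners.

The forecaster reasoned that this step is the reverse of a carbene inserting into a bond between carbon and hydrogen. It reasoned that such insertions release a great deal of energy and meet hardly any barrier of their own. The fragmentation should therefore have to pay the full reaction energy and a small hump besides. The forecaster thought that the oxygen lone pair would help the divalent carbon and trim the cost, but it expected the cost of a divalent carbon to remain. In the forecaster's view the quaternary carbon with its amino and cyano groups could neither help nor hinder the breaking bond. As for the geometry, the forecaster pictured the insertion as a carbene that would reach for the hydrogen ahead of any bonding between the carbons. The saddle point of the fragmentation should then be late, with C2-C1 expected to be largely broken and H2 expected to be mostly handed over. It pictured H2 as a bridge that would span the two carbons.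

What has to be known before anything else is whether the located structure is a true saddle point, and of what kind of path. The optimised structure has a single imaginary frequency of 1193i cm-1, and the path has a single stage. Three of the four named atoms, C1, C2 and H2, form a ring there, while O6 stands outside it.

Where does the migrating hydrogen sit? Computed for the new bond is C1-H2 at 1.39 Å at the transition state; the forecast of 1.45 Å for C1-H2 is 0.06 Å longer than the calculated value and counts as a hit. The bond that H2 is leaving can be set beside it: C1-H2 at the transition state, 1.39 Å, is longer than C2-H2, 1.23 Å.

How wide has the gap between the two carbons become? The path begins with C2-C1 at 1.53 Å at the reactant end of the path, and the saddle point has C2-C1 at 2.31 Å at the transition state. On this distance, the forecast of 2.15 Å for C2-C1 is 0.16 Å shorter than the calculated value.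

Lengths alone do not say how much bonding remains, and a second measure is needed. For what comes next, the charges are IAO charges and the bond orders are of Wiberg's kind, in the IAO basis, at B3LYP-D3(BJ)/def2-SVP. The analysis yields a C2-C1 bond order of 0.53 at the transition state and a C1-H2 bond order of 0.35. Expressed as progress, C1-H2 has made 36% of its change in bond order, and C2-C1 has made 48% of its change in bond order. For all of them at once, the three forming and breaking bonds have made 40% of their change in bond order on average. Regarding the place of the saddle point along the path, the blind forecast that the transition state would be late does not hold: the saddle point is central.

How high is the climb, and in what convention is it counted? Here unless something else is named, an energy here is an electronic energy at ωB97M-V/def2-TZVP on geometries from B3LYP-D3(BJ)/def2-SVP in the gas phase, and a barrier is counted from the minimum at the reactant end of the path. The two ends of the path are separated by a reaction energy of 63.1 kcal/mol in electronic energy between the minima at the two ends of the path at ωB97M-V/def2-TZVP//B3LYP-D3(BJ)/def2-SVP in the gas phase. The saddle point stands at a barrier of 92.7 kcal/mol in electronic energy above the minimum at the reactant end of the path at ωB97M-V/def2-TZVP//B3LYP-D3(BJ)/def2-SVP in the gas phase. At this level, the hump above the reaction energy is larger than the small one that the forecaster expected. The blind forecast of 85.0 kcal/mol for the barrier in electronic energy above the minimum at the reactant end of the path at ωB97M-V/def2-TZVP//B3LYP-D3(BJ)/def2-SVP in the gas phase lies 7.7 kcal/mol under the calculated value.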